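The question is what barrier, what lengths of the forming bonds and what look of the transition state belong to the step `CC(=O)[CH:4]=[N+:3]=[N-:7].C/[CH:1]=[CH:9]/C1CCC1>>CC(=O)[C@@H:4]1[N:3]=[N:7][C@@H:1](C)[C@@H:9]1C1CCC1`.

The forecaster saw the structures, the bonds that change, the level, the medium and the question; it saw no number of the calculation. The step drawn here, read from left to right, is a 1,3-dipolar cycloaddition of a diazo compound to an alkene. Partner A is `CC(=O)[CH:4]=[N+:3]=[N-:7]`, which bears N3, C4 and N7, and partner B is `C/[CH:1]=[CH:9]/C1CCC1`, which bears C1 and C9. C4 bears an acetyl group, C1 a methyl group and C9 a cyclobutyl group. The drawn product is a five-membered ring of C4, N3, N7, C1 and C9, with N3 and N7 joined by a double bond. The bonds C4-C9 and N7-C1 form. C4-N3 drops to a single bond, and C9-C1 drops to a single bond.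

The forecaster reasoned that the acetyl group would pull electron density out of C4 through conjugation and leave the dipole a less eager nucleophile. The s-trans carbonyl group should keep that conjugation intact at the transition state. The methyl and cyclobutyl groups should polarize the alkene double bond only weakly. The forecaster inferred its value for the barrier from this meeting of a stabilised dipole with an unactivated alkene. The forecaster reasoned that C4 should be the more nucleophilic end of the dipole. The forecaster mistook C9 for the slightly more accessible alkene carbon, which is in fact C1, as methyl is smaller than cyclobutyl. The forecaster concluded that C4-C9 would be shorter than N7-C1 at the transition state. The forecaster expected an early transition state because the step should be exothermic and the new bonds should still be long at the saddle point.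

The answer now comes from the calculation; for its energies, unless something else is named, barriers are counted from the separated molecules and given in electronic energy, in the gas phase, at ωB97M-V/def2-TZVP//B3LYP-D3(BJ)/def2-SVP. The climb to the saddle point comes out as a barrier of 21.1 kcal/mol above the separated molecules, in electronic energy at ωB97M-V/def2-TZVP//B3LYP-D3(BJ)/def2-SVP in the gas phase. The blind forecast of 23.0 kcal/mol for the barrier in electronic energy above the separated molecules at ωB97M-V/def2-TZVP//B3LYP-D3(BJ)/def2-SVP in the gas phase proved 1.9 kcal/mol too high, which counts as a hit. The step as a whole has a -31.8 kcal/mol reaction energy between the separate, relaxed molecules of the two sides, in electronic energy at ωB97M-V/def2-TZVP//B3LYP-D3(BJ)/def2-SVP in the gas phase.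

The optimised structure of the saddle point has a single imaginary frequency of 453i cm-1. The contact between the carbon atoms of the two partners appears as C4-C9 at 2.27 Å at the transition state. The forecast of 2.25 Å for C4-C9 proved 0.02 Å too short, which counts as a hit. The contact at the nitrogen end appears as N7-C1 at 2.15 Å. On that distance, the forecast of 2.42 Å for N7-C1 proved 0.27 Å too long. The forecast that C4-C9 would be shorter than N7-C1 did not hold. The product structure has C4-C9 at 1.55 Å at the product end of the path and N7-C1 at 1.49 Å. Turning to the motion over the saddle point, C4-C9 makes up 54% of the stretching of the two forming bonds in the imaginary mode, and N7-C1 makes up 46% of the stretching of the two forming bonds in the imaginary mode.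

For the frontier orbitals of the separate partners, the gap from the HOMO of partner B to the LUMO of partner A at B3LYP-D3(BJ)/def2-SVP, 4.4 eV, is smaller than the gap from the HOMO of partner A to the LUMO of partner B at B3LYP-D3(BJ)/def2-SVP, 7.3 eV. Bond orders are Wiberg bond orders in the IAO basis and charges are IAO charges, at B3LYP-D3(BJ)/def2-SVP. Between the partners, partner A has taken up 0.03 e of charge at the transition state, and partner B has given up 0.03 e of charge at the transition state.

How far have the bonds come? The forming bonds carry a bond order of 0.35 for C4-C9 at the transition state and a bond order of 0.36 for N7-C1. Within the partners the calculation has a bond order of 1.21 for C4-N3, a bond order of 1.50 for C9-C1 and a bond order of 2.25 for N3-N7. The path runs in one stage, and along the path N7-C1 and C4-C9 change together. N7-C1 and C4-C9 are about equally far along at the transition state, with a synchronicity of 0.99 at the transition state. C4-C9 has covered 36% of the way to its product bond order at the transition state, and N7-C1 has covered 37% of the way to its product bond order. The two forming bonds have made 37% of their change in bond order on average. As to the look of the transition state, the blind forecast that the transition state would be early holds: the transition state is early.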